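`COC(=O)[CH:4]=[N+:7]=[N-:1].NC(=O)[CH:6]=[CH2:5]`

Two bonds have to be made: C4-C5 forms and N1-C6 forms, and nothing on either molecule is broken outright. The whole step is `COC(=O)[CH:4]=[N+:7]=[N-:1].NC(=O)[CH:6]=[CH2:5]>>COC(=O)[C@H:4]1[N:7]=[N:1][C@@H:6](C(N)=O)[CH2:5]1`. In `COC(=O)[CH:4]=[N+:7]=[N-:1]` the carbon C4 carries the ester group and is joined through N7 to the terminal N1. In `NC(=O)[CH:6]=[CH2:5]` the methylene end is C5, and C6 carries the amide group. The drawn product `COC(=O)[C@H:4]1[N:7]=[N:1][C@@H:6](C(N)=O)[CH2:5]1` is a ring of five atoms in which C4 is linked to C5 and N1 to C6. In the drawn structures C4-N7 drops to a single bond, and C5-C6 drops to a single bond as well. At the saddle point the reacting atoms form a ring of five atoms. That saddle point and the minima on both sides were optimised at B3LYP-D3(BJ)/def2-SVP in the gas phase; every other level named below is a single point on those structures.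

What has to be settled before any barrier is quoted? The convention: unless something else is named, an energy here is an electronic energy at B3LYP-D3(BJ)/def2-SVP in the gas phase, and a barrier is counted from the separated molecules.

A sceptic then asks how far the number depends on the level named beside it. What happens when the dispersion term is left out and the basis set is exchanged? On the same structures, in electronic energy in the gas phase, the change from B3LYP-D3(BJ)/def2-SVP to B3LYP/6-31G(d)//B3LYP-D3(BJ)/def2-SVP raises the barrier, counted from the separated molecules, by 6.4 kcal/mol. What happens when the dispersion term is kept and only the basis set is exchanged? Here, in electronic energy in the gas phase, the change from B3LYP-D3(BJ)/def2-SVP to B3LYP-D3(BJ)/6-31G(d)//B3LYP-D3(BJ)/def2-SVP lowers the barrier, counted from the separated molecules, by 1.9 kcal/mol. And what does keeping the basis set while exchanging the rest of the level do? In that case, in electronic energy in the gas phase, the change from B3LYP-D3(BJ)/def2-SVP to ωB97X-D/def2-SVP//B3LYP-D3(BJ)/def2-SVP raises the barrier, counted from the separated molecules, by 3.6 kcal/mol.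

How high, then, is the barrier itself at each level? The geometry's own level has a 10.0 kcal/mol barrier in electronic energy above the separated molecules at B3LYP-D3(BJ)/def2-SVP in the gas phase. The single point that comes next in the order of the questions yields a 16.4 kcal/mol barrier in electronic energy above the separated molecules at B3LYP/6-31G(d)//B3LYP-D3(BJ)/def2-SVP in the gas phase. With the dispersion term back in place, the calculation finds an 8.1 kcal/mol barrier in electronic energy above the separated molecules at B3LYP-D3(BJ)/6-31G(d)//B3LYP-D3(BJ)/def2-SVP in the gas phase. The remaining level returns a 13.6 kcal/mol barrier in electronic energy above the separated molecules at ωB97X-D/def2-SVP//B3LYP-D3(BJ)/def2-SVP in the gas phase.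

What does closing the ring release, level by level? For the geometry's own level the answer is a reaction energy of -29.9 kcal/mol in electronic energy between the separate, relaxed molecules of the two sides at B3LYP-D3(BJ)/def2-SVP in the gas phase. Next stands a reaction energy of -25.2 kcal/mol in electronic energy between the separate, relaxed molecules of the two sides at B3LYP/6-31G(d)//B3LYP-D3(BJ)/def2-SVP in the gas phase. The third entry is a reaction energy of -32.9 kcal/mol in electronic energy between the separate, relaxed molecules of the two sides at B3LYP-D3(BJ)/6-31G(d)//B3LYP-D3(BJ)/def2-SVP in the gas phase. The series closes with a reaction energy of -36.4 kcal/mol in electronic energy between the separate, relaxed molecules of the two sides at ωB97X-D/def2-SVP//B3LYP-D3(BJ)/def2-SVP in the gas phase.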